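`Fc1ccc([C:2]#[N+:5][O-:7])cc1.C[C:6](F)=[CH2:8]>>C[C@:6]1(F)[O:7][N:5]=[C:2](c2ccc(F)cc2)[CH2:8]1`

`C[C:2]#[N+:5][O-:7].C[C:6](F)=[CH2:8]>>C[C:2]1=[N:5][O:7][C@@:6](C)(F)[CH2:8]1`

The two reactions drawn here belong to one class: read from left to right, each is a 1,3-dipolar cycloaddition of a nitrile oxide to an alkene.

The single change between the two structures is the group on C2 of the nitrile oxide: the 4-fluorophenyl member carries a benzene ring there, with its fluorine at the ring position opposite C2, and the methyl member carries a methyl group. This group sits directly on a reacting atom, one that acquires a new bond in the reaction. The rest of the nitrile oxide is the same in both members: a chain of C2, N5 and O7, with a formal positive charge on N5 and a formal negative charge on O7. The alkene is also the same in both: C6 bears a fluorine atom and a methyl group, and C8 is a methylene end. Two bonds form in each reaction, C2-C8 and O7-C6, and no bond is drawn as breaking. The C8-C6 double bond drops to a single bond, and C2-N5, drawn triple in the nitrile oxide, is drawn double in the product. Each product is a five-membered ring of C2, N5, O7, C6 and C8, a dihydroisoxazole, with the varied group on C2 and with fluorine and methyl on C6, a stereocentre.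

Both members' barriers are counted from the separated molecules; one set of geometries, from B3LYP-D3(BJ)/def2-SVP, serves both kinds of energy, and the harmonic frequencies come from there too; the level B3LYP-D3(BJ)/def2-SVP and the gas phase apply to every barrier here; no lower barrier is named where the two lie within 1.0 kcal/mol; the zero-point-corrected energy is the electronic energy plus the zero-point energy of the harmonic vibrations.

The 4-fluorophenyl member comes to a barrier of 9.8 kcal/mol in electronic energy, the methyl member to one of 10.8 kcal/mol, a gap of 1.0 kcal/mol: too close to call.

In the zero-point-corrected energy, the 4-fluorophenyl member has a barrier of 10.4 kcal/mol and the methyl member one of 11.5 kcal/mol: the 4-fluorophenyl member has the lower barrier, by 1.1 kcal/mol.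

With the change of the kind of energy the 4-fluorophenyl member's barrier moves by +0.6 kcal/mol and the methyl member's by +0.7 kcal/mol; the methyl member's barrier less the 4-fluorophenyl member's makes a gap of +1.0 kcal/mol before the change and of +1.1 kcal/mol after, a move of 0.1 kcal/mol.

Across 781 counted pairs of 884 reactions in this class, a gap moves by 0.2 kcal/mol in the median where a barrier moves by 0.8 kcal/mol (sizes alone), and by 0.4 kcal/mol or less in eight pairs of ten; where the gap is called in electronic energy, in 445 pairs, the order holds in the zero-point-corrected energy in 422, turns in none and is too close to call in 23; this pair is among those counted.

With a further pair of the class in view, the gap in electronic energy stands for the gap in the zero-point-corrected energy, give or take 0.4 kcal/mol in eight cases of ten; the barriers themselves move at least twice as far: 0.8 kcal/mol in the median against 0.2 kcal/mol; none of these numbers says how accurate the harmonic treatment is.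

For this pair the gap's move is 0.1 kcal/mol: within the 0.4 kcal/mol that covers eight cases of ten; in electronic energy the two are too close to call; in the zero-point-corrected energy the 4-fluorophenyl member has the lower barrier.

How often such an estimate holds was counted on some computed cases of the class; for further cases it may hold less often.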